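`C[c:6]1c(=O)o[cH:9][cH:3][cH:2]1.c1csc([C:1]#[CH:4])c1>>C[C@:6]12C(=O)O[C@H:9]([CH:3]=[CH:2]1)[CH:4]=[C:1]2c1cccs1`

`O=c1o[cH:9][cH:3][cH:2][c:6]1Cl.c1csc([C:1]#[CH:4])c1>>O=C1O[C@@H:9]2[CH:3]=[CH:2][C@@:6]1(Cl)[C:1](c1cccs1)=[CH:4]2`

As drawn, from left to right, either reaction is a Diels-Alder reaction of a 2-pyrone with an alkyne.

The single change between the two structures: the group on C6 of the pyrone is a methyl group in the methyl member and a chlorine atom in the chloro member. The rest of the drawing is identical.

The pyrone is a six-membered cyclic ester. Its ring holds one oxygen, a carbonyl carbon and four further carbons. The carbonyl carbon stands between the ring oxygen and C6, and C9, which carries a hydrogen, stands on the other side of that oxygen. C6, C2, C3 and C9 make up the diene. The partner is a terminal alkyne: C1 carries a thiophene ring and C4 carries a hydrogen.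

Two bonds form, C6-C1 and C9-C4, and no bond breaks. Within the diene, C6-C2 drops to a single bond, C3-C9 drops to a single bond and C2-C3 rises to a double bond. The triple bond C1-C4 becomes a double bond.

The varied group sits directly on a reacting atom: C6 gains the new bond to C1 and keeps that group. Each product is a bridged bicyclic lactone with C6 and C9 as bridgeheads. Three bridges join them: the ester unit, the alkene C2-C3 and the alkene C1-C4, with the thiophene ring on C1.

Each structure is the one optimised at B3LYP-D3(BJ)/def2-SVP, whatever the level of its energy; for either member a barrier is the height above the separated molecules; which barrier is the lower is said only for gaps over 1.0 kcal/mol; all barriers here are electronic energies in the gas phase.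

At M06-2X/def2-TZVP, the methyl member has a barrier of 21.8 kcal/mol and the chloro member one of 20.4 kcal/mol; the gap is 1.4 kcal/mol, and the lower barrier is the chloro member's.

At ωB97M-V/def2-TZVP one finds a barrier of 22.1 kcal/mol for the methyl member and of 20.8 kcal/mol for the chloro member; the chloro member's is the lower by 1.3 kcal/mol.

The barriers move by +0.3 kcal/mol for the methyl member and by +0.4 kcal/mol for the chloro member between M06-2X/def2-TZVP and ωB97M-V/def2-TZVP; with its sign, as the chloro member's barrier less the methyl member's, the gap reads -1.4 kcal/mol and then -1.3 kcal/mol: a move of 0.1 kcal/mol.

Over 533 counted pairs, made of 315 reactions of this class, a gap moves by 0.3 kcal/mol in the median where a barrier moves by 0.5 kcal/mol (sizes alone), and by 0.6 kcal/mol or less in eight pairs of ten; 319 of the pairs have a gap that is called at M06-2X/def2-TZVP: at ωB97M-V/def2-TZVP the order is kept in 273 of these, turned round in none and too close to call in 46; this pair is among those counted.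

When a further pair of the class is taken up, the gap at M06-2X/def2-TZVP carries over to ωB97M-V/def2-TZVP as it is, within 0.6 kcal/mol in eight cases of ten; a single barrier moves further, though by less than twice as much: 0.5 kcal/mol in the median against 0.3 kcal/mol; how true either level is lies outside these numbers.

The gap of this pair moves by 0.1 kcal/mol, which lies within the 0.6 kcal/mol that covers eight cases of ten; and the order stands: the lower barrier is the chloro member's at M06-2X/def2-TZVP and at ωB97M-V/def2-TZVP.

How often such an estimate holds was counted on some computed cases of the class; for further cases it may hold less often.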